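One group distinguishes the two reactions: the 2-methoxyphenyl member carries a benzene ring with a methoxy group beside the point of attachment, and the cyclopentyl member carries a saturated ring of five carbons in its place. The rest of the two molecules is alike: a chain of two carbons, then a sulfur atom bearing one hydrogen, then a silicon atom bearing two. The 2-methoxyphenyl member reacts as `COc1ccccc1CC[S@H+:6][SiH2-:7]>>COc1ccccc1CC[S:6][SiH3:7]`, and the cyclopentyl member as `C1CCC(CC[S@@H+:6][SiH2-:7])C1>>C1CCC(CC[S:6][SiH3:7])C1`. In each reactant, S6 carries a formal positive charge, Si7 carries a formal negative charge, and the two atoms are bonded to each other. H6 starts on S6 and ends on Si7: S6-H6 breaks and Si7-H6 forms in the same step. The varied group stands on neither S6 nor Si7, and on no atom next to them: two methylene carbons lie between its ring and S6.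

Does a change at that remove reach the barrier of this hydrogen shift, and in which direction? How far has each bond come at each transition state, and where does each step end? The barrier comes now. Energies are given in electronic energy at ωB97M-V/def2-TZVP//B3LYP-D3(BJ)/def2-SVP in the gas phase and a barrier is counted from the reactant at its lowest located minimum, unless something else is named. Going from the cyclopentyl member to the 2-methoxyphenyl member raises the barrier in electronic energy above the reactant at its lowest located minimum at ωB97M-V/def2-TZVP//B3LYP-D3(BJ)/def2-SVP in the gas phase by 3.6 kcal/mol, from 19.2 kcal/mol to 22.8 kcal/mol.

The transition states come next. The charges are IAO charges and the bond orders are of Wiberg's kind, in the IAO basis, at B3LYP-D3(BJ)/def2-SVP. The varied group hangs on the chain that ends at S6. The bond to look at next is S6-H6, and then Si7-H6, the bond that forms at the silicon atom. How do the two compare within each member? At the transition state of the 2-methoxyphenyl member, Si7-H6 and S6-H6 are about equally far along, and at the transition state of the cyclopentyl member, Si7-H6 and S6-H6 are about equally far along.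

The atoms in play are S6, Si7 and H6, each with a charge at the saddle point, and each of the two bonds has made some share of its change there. How do the members compare on these five quantities? Across the pair, the two members are about the same in the share of its change in bond order that Si7-H6 has made, the share of its change in bond order that S6-H6 has made, the charge on Si7, the charge on S6 and the charge on H6, all at the transition state.

The step ends at `COc1ccccc1CC[S:6][SiH3:7]` for one member and at `[SiH3:7][S:6]CCC1CCCC1` for the other, each a neutral molecule in which the silicon atom bears three hydrogens and the formal charges on S6 and Si7 are gone. Where on the energy scale does each step end? The reaction energy in electronic energy between the reactant and the product, each at its lowest located minimum at ωB97M-V/def2-TZVP//B3LYP-D3(BJ)/def2-SVP in the gas phase for the cyclopentyl member, -44.2 kcal/mol, is lower than that for the 2-methoxyphenyl member, -42.2 kcal/mol.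

Back at the barrier, a second pair of values stands beside the first: the barrier in electronic energy above the reactant at its lowest located minimum at B3LYP-D3(BJ)/def2-SVP in the gas phase for the cyclopentyl member, 15.4 kcal/mol, is lower than that for the 2-methoxyphenyl member, 19.0 kcal/mol.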